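Which bonds have to be made and broken in `C/[N:1]=[N+:7](\C)[N-:3]C(=O)CC#N.C[C:2]#[CH:9]>>C[N:1]1[N:7](C)[N:3](C(=O)CC#N)[C:2](C)=[CH:9]1`?

The step drawn here, read from left to right, is a 1,3-dipolar cycloaddition of an azimine to an alkyne.

Start with the two bonds to make: N1-C9 and N3-C2. Neither partner loses an atom, so no bond has to break outright. The azimine `C/[N:1]=[N+:7](\C)[N-:3]C(=O)CC#N` has its three nitrogens in a row. N1 carries a methyl group and is double-bonded to N7. N7 carries a second methyl group and the formal positive charge. N3 carries the formal negative charge and a cyanoacetyl group, bonded through its carbonyl carbon. The alkyne `[CH:9]#[C:2]C` has a methyl group on C2 and a hydrogen on C9. On the way to the product, N1-N7 drops to a single bond, and the triple bond C9-C2 becomes a double bond. At the saddle point the reacting atoms form a ring of five atoms. The product `C[C:2]1=[CH:9][N:1](C)[N:7](C)[N:3]1C(=O)CC#N` is drawn with no formal charges, and the nitrogen bearing the cyanoacetyl group, N3, is bonded to the methyl-bearing carbon, C2.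

No structure was relaxed in a solvent model: each such model acts on the gas-phase geometries as they are; each barrier stands above the separated molecules; every barrier here is an electronic energy at B3LYP-D3(BJ)/def2-SVP. In the gas phase this step's barrier is 5.8 kcal/mol; in a conductor-like polarizable continuum model of toluene it is 8.1 kcal/mol: a change of +2.3 kcal/mol. In the class as counted, 406 steps, eight of ten shifts lie from +0.8 kcal/mol to +3.3 kcal/mol, around a median of +2.0 kcal/mol; this step is one of the counted; it lies within that span. Should a further step of the class come up, the barrier in the gas phase plus 2.0 kcal/mol serves as the estimate of the one in the conductor-like model of toluene; that estimate has a margin of 1.3 kcal/mol, the farthest that the span runs from its median; that margin is on the change of medium alone; more than half of the median shift is margin here (1.3 kcal/mol of 2.0 kcal/mol): the direction carries to a further step, the size much less so. With this step's own numbers the rule reads 5.8 kcal/mol plus 2.0 kcal/mol, or 7.8 kcal/mol; the barrier computed in the conductor-like model of toluene is 8.1 kcal/mol, so that 0.3 kcal/mol lies between the two, inside the margin; the barrier in the gas phase, left as it is, lies 2.3 kcal/mol from the value computed in the conductor-like model of toluene.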